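`O=[C:9]=[CH:5]Cl.COC(C[CH:1]=[O:6])OC`

I start with what is drawn. Chlorine sits on C5 of the ketene `O=[C:9]=[CH:5]Cl`, and C9 next to it holds the carbonyl oxygen. The aldehyde `COC(C[CH:1]=[O:6])OC` has C1 doubly bonded to O6. One methylene away from C1 sits a carbon with two methoxy groups. I pair the ends now: C5-C1 forms, and C9-O6 forms. C5-C9 drops to a single bond, and C1-O6 drops to a single bond. The product `COC(C[C@H]1OC(=O)[C@@H]1Cl)OC` holds a four-membered ring.

What should the climb cost? The forecaster reasoned that an aldehyde with no Lewis acid would face a thermal barrier like that of ketene and alkene cycloadditions. Chlorine on C5 should make the ketene more electrophilic and should help the oxygen approach. The acetal should make O6 a slightly weaker nucleophile. The lack of solvent should push the barrier up further. The forecaster expected the high-energy ketene to make the step release energy. It reasoned that the four-membered ring would eat into that gain.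

How high is the climb? Barriers are counted from the separated molecules; unless something else is named they are given in electronic energy, in the gas phase, at ωB97M-V/def2-TZVP//B3LYP-D3(BJ)/def2-SVP. The calculation gives this step a 15.9 kcal/mol barrier in electronic energy above the separated molecules at ωB97M-V/def2-TZVP//B3LYP-D3(BJ)/def2-SVP in the gas phase. The blind forecast of 28.0 kcal/mol for the barrier in electronic energy above the separated molecules at ωB97M-V/def2-TZVP//B3LYP-D3(BJ)/def2-SVP in the gas phase was 12.1 kcal/mol too high. Now the other end of the step. Across the whole step I take a -40.0 kcal/mol reaction energy in electronic energy between the separate, relaxed molecules of the two sides at ωB97M-V/def2-TZVP//B3LYP-D3(BJ)/def2-SVP in the gas phase. The blind forecast of -25.0 kcal/mol for the reaction energy in electronic energy between the separate, relaxed molecules of the two sides at ωB97M-V/def2-TZVP//B3LYP-D3(BJ)/def2-SVP in the gas phase was 15.0 kcal/mol too high.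

Next, the zero. Where else can the count begin? The second starting point gives a 20.9 kcal/mol barrier in electronic energy above the complex of the two partners at ωB97M-V/def2-TZVP//B3LYP-D3(BJ)/def2-SVP in the gas phase. I want the gap between the two zeros on the geometry's own level as well. Counted from the complex of the two partners the barrier in electronic energy at B3LYP-D3(BJ)/def2-SVP in the gas phase is 8.0 kcal/mol higher than counted from the separated molecules. Keep basis-set superposition in mind: with a double-zeta basis, partners that sit close use each other's basis functions, so the complex and the saddle point both come out a few kcal/mol too low relative to the separated molecules.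

Now I return to the separated molecules and change the level. The geometries stay fixed. The barrier in electronic energy above the separated molecules in the gas phase, always with the saddle point and the minima on both sides as optimised at B3LYP-D3(BJ)/def2-SVP, comes to 10.1 kcal/mol at B3LYP-D3(BJ)/def2-SVP, 14.8 kcal/mol at B3LYP/6-31G(d), 10.2 kcal/mol at PBE0-D3(BJ)/def2-TZVP and 15.9 kcal/mol at ωB97M-V/def2-TZVP. I set two of these against the geometry's own level. Going from B3LYP-D3(BJ)/def2-SVP to B3LYP/6-31G(d)//B3LYP-D3(BJ)/def2-SVP, in electronic energy in the gas phase, raises the barrier, counted from the separated molecules, by 4.8 kcal/mol. For the other one, going from B3LYP-D3(BJ)/def2-SVP to PBE0-D3(BJ)/def2-TZVP//B3LYP-D3(BJ)/def2-SVP, in electronic energy in the gas phase, moves the barrier, counted from the separated molecules, by 0.1 kcal/mol, which counts as about the same.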